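In `c1ccc([C:7]2(c3ccccc3)[N:1]=[N:8][CH2:6][S:2]2)cc1>>c1ccc([C-:7](c2ccccc2)[S+:2]=[CH2:6])cc1.[N:1]#[N:8]`, two phenyl groups sit on C7 and two hydrogens on C6. As drawn, from left to right, this step is a loss of dinitrogen from a 2,5-dihydro-1,3,4-thiadiazole to a reactive thiocarbonyl ylide, which goes on to a thiirane in the Barton-Kellogg olefination. The reactant `c1ccc([C:7]2(c3ccccc3)[N:1]=[N:8][CH2:6][S:2]2)cc1` is a neutral five-membered ring. Round it, C7 is bonded to N1, N1 is doubly bonded to N8, N8 is bonded to C6, C6 is bonded to S2, and S2 closes the ring at C7. The ring's two carbons are the atoms that link the pair of nitrogens to the sulfur, and neither nitrogen bears a hydrogen or a substituent. Two bonds break: C6-N8 and N1-C7. Each joins a ring carbon to a nitrogen, and their loss takes N1 and N8 out of the ring as one molecule. That molecule is the product `[N:1]#[N:8]`, in which N8-N1 rises to a triple bond. The other product, `[CH2:6]=[S+:2][C-:7](c1ccccc1)c1ccccc1`, is an open chain of C6, S2 and C7, with C6 as its methylene end. In this chain C6-S2 rises to a double bond. S2 carries a formal positive charge, and C7, bonded to S2, carries a formal negative charge. The ylide as drawn is neutral overall, with one formal charge on each of two adjacent atoms. Barriers are heights above the reactant at its lowest located minimum; all barriers rest on electronic energies from B3LYP-D3(BJ)/def2-SVP; nothing was optimised in a solvent model: the gas-phase geometries are kept, and the energy in such a model is computed on them as they are. In a conductor-like polarizable continuum model of acetonitrile this step's barrier is 21.1 kcal/mol; in the SMD (solvation model based on density) continuum model of acetonitrile it is 22.1 kcal/mol; the shift with the change of model is +1.0 kcal/mol. Among the steps counted for the class, 33 in all, the median shift of the barrier is +0.9 kcal/mol; eight of ten lie between +0.4 kcal/mol and +1.2 kcal/mol; this step belongs to those counted and lies within that span. With a further step of the class in view, add 0.9 kcal/mol to its barrier in the conductor-like model of acetonitrile to estimate the one in the SMD model of acetonitrile, plus or minus 0.5 kcal/mol, the span's greatest distance from the median; what the margin covers is the shift's spread among the counted steps, not a model's error; at 0.5 kcal/mol the margin is over half of the median's 0.9 kcal/mol: the rule says which way the barrier shifts rather than how far. Carried out on this step, the rule gives 21.1 kcal/mol plus 0.9 kcal/mol, that is 22.0 kcal/mol, while the SMD model of acetonitrile gives 22.1 kcal/mol, and that leaves 0.1 kcal/mol, inside the margin; the barrier in the conductor-like model of acetonitrile, left as it is, lies 1.0 kcal/mol from the value computed in the SMD model of acetonitrile.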